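`O=[C:1]1[CH2:9][CH:3]=[C:7]1c1ncco1`

In the four-membered ring of this case, C1 carries the carbonyl oxygen, C9 is a methylene group next to it, and C3 bears one hydrogen. C7, the other neighbour of C1, bears a five-membered heteroaryl ring with one nitrogen and one oxygen. The step as drawn is `O=[C:1]1[CH2:9][CH:3]=[C:7]1c1ncco1>>O=[C:1]=[C:7](c1ncco1)[CH:3]=[CH2:9]`. As drawn, from left to right, this step is an electrocyclic ring opening of a cyclobutenone to a vinylketene. As drawn, C1-C9 breaks, C1-C7 rises to a double bond, C3-C9 rises to a double bond and C7-C3 drops to a single bond. C1 keeps its oxygen and ends as the central carbon of the ketene unit. C3 and C9 end as the vinyl group, and the heteroaryl ring stays on C7.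

The forecaster reasoned that the height of the barrier would come from a contest between two terms. Opening the small ring should release a large angle burden. Twisting the C9 methylene out of the ring plane should cost energy as the new pi system begins. The forecaster expected the heteroaryl ring on C7 to stay conjugated with the developing cumulene and to lower the barrier a little. For the overall energy, the forecaster reasoned that making a ketene and trading a sigma bond for a pi bond would cost energy. The gain from opening the ring and the extended conjugation should roughly balance that cost. The forecaster expected the open product to lie above the closed ring.

The question now is how high the saddle point lies. The level is ωB97M-V/def2-TZVP//B3LYP-D3(BJ)/def2-SVP in the gas phase and the energies are given in electronic energy, unless something else is named; a barrier is counted from the reactant at its lowest located minimum. The calculation finds a barrier of 27.6 kcal/mol in electronic energy above the reactant at its lowest located minimum at ωB97M-V/def2-TZVP//B3LYP-D3(BJ)/def2-SVP in the gas phase. The blind forecast of 29.0 kcal/mol for the barrier in electronic energy above the reactant at its lowest located minimum at ωB97M-V/def2-TZVP//B3LYP-D3(BJ)/def2-SVP in the gas phase lies 1.4 kcal/mol over the calculated value and counts as a hit.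

As for the level of theory, keeping the structures of the saddle point and of the minima on both sides as B3LYP-D3(BJ)/def2-SVP gave them, the barrier in electronic energy above the reactant at its lowest located minimum in the gas phase is 24.9 kcal/mol at B3LYP-D3(BJ)/def2-SVP, 25.9 kcal/mol at B3LYP/6-31G(d), 25.5 kcal/mol at B3LYP-D3(BJ)/6-31G(d), 26.3 kcal/mol at PBE0-D3(BJ)/def2-TZVP and 27.6 kcal/mol at ωB97M-V/def2-TZVP. Against the geometry's own values, going from B3LYP-D3(BJ)/def2-SVP to B3LYP-D3(BJ)/6-31G(d)//B3LYP-D3(BJ)/def2-SVP, in electronic energy in the gas phase, moves the barrier, counted from the reactant at its lowest located minimum, by 0.6 kcal/mol, which counts as about the same. The second comparison concerns the other hybrid functional: going from B3LYP-D3(BJ)/def2-SVP to PBE0-D3(BJ)/def2-TZVP//B3LYP-D3(BJ)/def2-SVP, in electronic energy in the gas phase, raises the barrier, counted from the reactant at its lowest located minimum, by 1.4 kcal/mol.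

The solvent shifts come last. Going from the gas phase to a conductor-like polarizable continuum model of acetonitrile at B3LYP-D3(BJ)/def2-SVP, in electronic energy, raises the barrier, counted from the reactant at its lowest located minimum, by 1.7 kcal/mol. With the second continuum treatment of that solvent, going from the gas phase to the SMD (solvation model based on density) continuum model of acetonitrile at B3LYP-D3(BJ)/def2-SVP, in electronic energy, raises the barrier, counted from the reactant at its lowest located minimum, by 2.4 kcal/mol. A second solvent comes next, and going from the gas phase to a conductor-like polarizable continuum model of toluene at B3LYP-D3(BJ)/def2-SVP, in electronic energy, moves the barrier, counted from the reactant at its lowest located minimum, by 0.9 kcal/mol, which counts as about the same. Its other continuum treatment completes the set: going from the gas phase to the SMD (solvation model based on density) continuum model of toluene at B3LYP-D3(BJ)/def2-SVP, in electronic energy, raises the barrier, counted from the reactant at its lowest located minimum, by 1.7 kcal/mol.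

What remains is where the step leads. The path ends with a reaction energy in electronic energy between the minima at the two ends of the path at ωB97M-V/def2-TZVP//B3LYP-D3(BJ)/def2-SVP in the gas phase that comes to -1.4 kcal/mol. The same two minima show a reaction energy in electronic energy between the minima at the two ends of the path at B3LYP-D3(BJ)/def2-SVP in the gas phase that comes to -3.1 kcal/mol. The two sides also have a reaction energy in electronic energy between the separate, relaxed molecules of the two sides at ωB97M-V/def2-TZVP//B3LYP-D3(BJ)/def2-SVP in the gas phase that comes to -1.6 kcal/mol. The blind forecast of 4.0 kcal/mol for the reaction energy in electronic energy between the separate, relaxed molecules of the two sides at ωB97M-V/def2-TZVP//B3LYP-D3(BJ)/def2-SVP in the gas phase lies 5.6 kcal/mol over the calculated value.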